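`O=[N+]([O-])c1ccc([C:2]#[N+:6][CH2-:1])cc1.c1coc([C:3]#[CH:8])c1>>O=[N+]([O-])c1ccc([C:2]2=[N:6][CH2:1][C:3](c3ccco3)=[CH:8]2)cc1`

`O=[N+]([O-])c1ccc([C:2]#[N+:6][CH2-:1])cc1.FC(F)[C:3]#[CH:8]>>O=[N+]([O-])c1ccc([C:2]2=[N:6][CH2:1][C:3](C(F)F)=[CH:8]2)cc1`

The two reactions shown share their class: either one, taken from left to right as drawn, is a 1,3-dipolar cycloaddition of a nitrile ylide to an alkyne.

In the 2-furyl member and the difluoromethyl member alike, the left-hand side holds the same nitrile ylide: C2 carries a para-nitrophenyl group and a triple bond to N6, and N6 is bonded to the methylene end C1, with a positive formal charge on N6 and a negative one on C1. Its partner in each member is a terminal alkyne, with a triple bond between C3 and C8 and a hydrogen on C8. The right-hand side of each member is one molecule with a five-membered ring, running C2, N6, C1, C3, C8 and back to C2. Two bonds form, C2-C8 and C1-C3. C2-N6 drops to a double bond, and C8-C3 drops to a double bond. The formal charges on N6 and C1 are gone. The group that differs between the members stands on C3. In the 2-furyl member it is a furan ring, bonded to C3 through the ring carbon beside the ring oxygen; in the difluoromethyl member it is a carbon bearing two fluorines and one hydrogen. On the left-hand side this group stands directly on an alkyne carbon, an atom whose bonds change. On the right-hand side it stands on that same atom, now a ring atom bonded to C1 and double-bonded to C8.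

The structures of reactants and products were optimised once, at B3LYP-D3(BJ)/def2-SVP, and both levels use them; lower means more negative or less positive, and a lower member is named only where the two differ by more than 1.0 kcal/mol; what is compared throughout is the electronic reaction energy in the gas phase; either member's reaction energy is a difference between the separate, relaxed molecules of the two sides: right-hand side less left-hand side. At M06-2X/def2-TZVP the reaction energy of the 2-furyl member is -96.1 kcal/mol and that of the difluoromethyl member -97.3 kcal/mol; the difluoromethyl member's reaction energy is the lower of the two, by 1.2 kcal/mol. For the reaction energy at ωB97M-V/def2-TZVP the calculation returns -101.0 kcal/mol for the 2-furyl member and -102.4 kcal/mol for the difluoromethyl member: a difference of 1.4 kcal/mol, and the difluoromethyl member lies lower. Run the difluoromethyl member's reaction forwards and the 2-furyl member's backwards, on paper: the energy of that exchange is the difluoromethyl member's reaction energy less the 2-furyl member's. The shifts from M06-2X/def2-TZVP to ωB97M-V/def2-TZVP are -4.9 kcal/mol (the 2-furyl member) and -5.1 kcal/mol (the difluoromethyl member); that takes the difference from -1.2 kcal/mol to -1.4 kcal/mol: a change of 0.2 kcal/mol. For this class the count runs over 175 pairs, which draw on 187 reactions: the median sizes are 4.8 kcal/mol for the shift of a reaction energy and 0.3 kcal/mol for the change of a difference; in eight pairs out of ten the change stays at 0.5 kcal/mol or less; 96 pairs can be ranked at M06-2X/def2-TZVP, and at ωB97M-V/def2-TZVP the ranking is unchanged in 85, reversed in none and lost, as too close, in 11; this pair is part of that count. If the pair is a new one of this class, estimate the difference at ωB97M-V/def2-TZVP by the one at M06-2X/def2-TZVP; eight times out of ten the two lie within 0.5 kcal/mol; of the 96 ranked pairs the ranking survives in 85; one reaction energy alone shifts by 4.8 kcal/mol in the median, at least double the 0.3 kcal/mol of a difference; agreement between the two settings is counted; the accuracy of either level is a separate matter. In this pair the difference changes by 0.2 kcal/mol, within the rule's 0.5 kcal/mol; the ranking is the same both times: the difluoromethyl member lies lower at M06-2X/def2-TZVP and at ωB97M-V/def2-TZVP.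

How often such an estimate holds was counted on some computed cases of the class; for further cases it may hold less often.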